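`COC(=O)C[C:2]#[N+:8][N-:9]/[C:7](C1CC1)=[N:3]/C`

On C2 of the reactant sits a methylene group, and that methylene carries the methyl ester. C2 is joined by a triple bond to N8, which bears the positive charge as drawn, and N8 is bonded to N9, which bears the negative charge. N9 is bonded to C7. C7 carries the cyclopropyl group and a double bond to N3, and N3 carries a methyl group. The step as drawn is `COC(=O)C[C:2]#[N+:8][N-:9]/[C:7](C1CC1)=[N:3]/C>>COC(=O)C[c:2]1[n:3](C)[c:7](C2CC2)[n:9][n:8]1`.

What has to happen to get from one side to the other? C2 and N3 stand at the two ends of the chain that runs through N8, N9 and C7, and C2-N3 forms. The methyl group stays on N3, the cyclopropyl group stays on C7, and the methylene with its ester stays on C2. The product, `COC(=O)Cc1nnc(C2CC2)n1C`, holds a five-membered ring. As drawn, from left to right, this step is a ring closure of an N-imidoyl nitrile imine to a 4H-1,2,4-triazole.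

What stays open is a matter of numbers. How high is the barrier to this closure, and how much energy does the step give off? How far do those two numbers differ from one level of theory to another?

The geometries come first. The saddle point and the minima on both sides were optimised at B3LYP-D3(BJ)/def2-SVP, and each other level here is a single point on those geometries. Unless the sentence names something else, read every energy as electronic energy at B3LYP-D3(BJ)/def2-SVP in the gas phase and every barrier as measured from the reactant at its lowest located minimum. The closure faces a barrier of 3.1 kcal/mol at B3LYP-D3(BJ)/def2-SVP in the gas phase, in electronic energy, above the reactant at its lowest located minimum. For the step as a whole, the calculation has a -60.2 kcal/mol reaction energy at B3LYP-D3(BJ)/def2-SVP in the gas phase, in electronic energy, between the reactant and the product, each at its lowest located minimum.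

What does a change of basis set alone give? The closure now faces a barrier of 3.6 kcal/mol at B3LYP-D3(BJ)/def2-TZVP//B3LYP-D3(BJ)/def2-SVP in the gas phase, in electronic energy, above the reactant at its lowest located minimum. The step as a whole comes with a -58.7 kcal/mol reaction energy at B3LYP-D3(BJ)/def2-TZVP//B3LYP-D3(BJ)/def2-SVP in the gas phase, in electronic energy, between the reactant and the product, each at its lowest located minimum. Set against B3LYP-D3(BJ)/def2-SVP, B3LYP-D3(BJ)/def2-TZVP//B3LYP-D3(BJ)/def2-SVP moves the barrier, counted from the reactant at its lowest located minimum, by 0.5 kcal/mol: the two values count as about the same; both barriers are in electronic energy in the gas phase.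

Now a second functional, taken with two basis sets. What does the first of the pair give? The closure meets a barrier of 3.3 kcal/mol at M06-2X/6-31G(d)//B3LYP-D3(BJ)/def2-SVP in the gas phase, in electronic energy, above the reactant at its lowest located minimum, and the step has a -68.1 kcal/mol reaction energy at M06-2X/6-31G(d)//B3LYP-D3(BJ)/def2-SVP in the gas phase, in electronic energy, between the reactant and the product, each at its lowest located minimum. Set against B3LYP-D3(BJ)/def2-SVP, M06-2X/6-31G(d)//B3LYP-D3(BJ)/def2-SVP moves the barrier, counted from the reactant at its lowest located minimum, by 0.2 kcal/mol: the two values count as about the same; both barriers are in electronic energy in the gas phase.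

And the second of the pair? Here the closure meets a barrier of 3.7 kcal/mol at M06-2X/6-311+G(d,p)//B3LYP-D3(BJ)/def2-SVP in the gas phase, in electronic energy, above the reactant at its lowest located minimum, and the step has a -65.8 kcal/mol reaction energy at M06-2X/6-311+G(d,p)//B3LYP-D3(BJ)/def2-SVP in the gas phase, in electronic energy, between the reactant and the product, each at its lowest located minimum. Set against B3LYP-D3(BJ)/def2-SVP, M06-2X/6-311+G(d,p)//B3LYP-D3(BJ)/def2-SVP moves the barrier, counted from the reactant at its lowest located minimum, by 0.6 kcal/mol: the two values count as about the same; both barriers are in electronic energy in the gas phase.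

One functional remains, in that same basis set. What does it give for this saddle point? The closure meets a barrier of 3.1 kcal/mol at ωB97X-D/6-311+G(d,p)//B3LYP-D3(BJ)/def2-SVP in the gas phase, in electronic energy, above the reactant at its lowest located minimum, and the step has a -67.2 kcal/mol reaction energy at ωB97X-D/6-311+G(d,p)//B3LYP-D3(BJ)/def2-SVP in the gas phase, in electronic energy, between the reactant and the product, each at its lowest located minimum. Set against B3LYP-D3(BJ)/def2-SVP, ωB97X-D/6-311+G(d,p)//B3LYP-D3(BJ)/def2-SVP moves the barrier, counted from the reactant at its lowest located minimum, by 0.0 kcal/mol: the two values count as about the same; both barriers are in electronic energy in the gas phase.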